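You asked what this palladium complex does next, and here is the step: `[Pd:3]<-1([Br:6])(<-[CH2:5]=[CH2:4]1)(<-[P:2](C)(C)c1ccccc1)[c:1]1c(COc2ccc(-c3ncccc3)nn2)c(ccc1)F>>[Pd:3]<-1<-2([Br:6])(<-[P:2](C)(C)c3ccccc3)[CH2:4][CH2:5][c:1]32c(COc2nnc(cc2)-c2ncccc2)c(cc[cH]31)F`. Begin at the far end, with a pyridine ring joined through the carbon beside its nitrogen to a pyridazine ring. The pyridazine carries an oxygen on a carbon bonded to one of its nitrogens, and that oxygen leads through a methylene group to a benzene ring. The ring carbon holding the methylene is flanked by the carbon bearing fluorine and by C1, and C1 is bonded to Pd3. What happens here is the shift of an aryl carbon from palladium to a bound alkene. At the start Pd3 bears dimethylphenylphosphine and bromide. Alongside them sits the alkene of C4 and C5. Behind the energies and geometries stands a neural network potential named OrbMol v2. The pyridine ring, the pyridazine ring and their oxygen link appear unchanged at the end of the drawing.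

What do the marks at the metal stand for? Arrows in the drawing mark ligand atoms that lend electrons to the metal, and neighbouring carbons with arrows are held side-on as one unit. Which atoms take part? As drawn, C1-C5 forms, Pd3-C5 breaks, C4-C5 drops from a double to a single bond, Pd3-C4 becomes a σ bond and Pd3-C1 loosens. What stands across the metal from what? At the start C1 stands across Pd3 from Br6, at the end C4 from P2; forms with the ligands rearranged were not examined. Where does the alkene lie at the start? At the start the alkene already lies in the plane of the other ligands, and the cost of turning it from an upright form is not counted. And what keeps the moved ring on the metal? At the end the ring that moved is held side-on by Pd3, through C1 and a neighbouring carbon, drawn as two arrows.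

Take the new carbon link first. C1-C5 measures 1.95 Å in the transition state, against 2.74 Å in the first minimum and 1.52 Å in the second minimum. C4-C5 is 1.35 Å in the first minimum, 1.43 Å in the transition structure and 1.53 Å in the second minimum. Now turn to the metal. Pd3-C1 is 2.03 Å in the first minimum and 2.13 Å in the transition state, and in the first minimum Pd3-C5 is 2.38 Å, at the transition state 2.34 Å, in the second minimum 2.75 Å. At the transition state Pd3-C4 is 2.07 Å, in the second minimum 2.03 Å. The ligands that stay on Pd3 have their own readings. In the first minimum Pd3-P2 is 2.26 Å, at the saddle point 2.35 Å, in the second minimum 2.43 Å. Pd3-Br6 runs from 2.54 Å in the first minimum to 2.47 Å at the transition state and to 2.45 Å in the second minimum. The angle P2-Pd3-Br6 reads 92° at the transition state, against 90° in the first minimum and 93° in the second minimum. OrbMol v2 was fitted to ωB97M-V/def2-TZVPD, and a small network trained at this level on like steps corrected its electronic energies. Now for the energies of those three points. Barriers count from the starting minimum, as gas-phase electronic energy. The step takes a climb of 15.7 kcal/mol to the saddle point. The barrier belongs to one initial conformer. The step ends 5.8 kcal/mol below its start. The profile also holds 21.5 kcal/mol for the reverse step. The remaining steps of the cycle were left out.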